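Student: Given `N(C(=O)N(C[CH:7]=[CH2:6])c1cc(Cl)c(Cl)c[c:3]1)[C@@H](c1ccccc1)C>>c1ccccc1[C@@H](C)NC(N1C[CH:7][CH2:6][c:3]2cc(c(cc21)Cl)Cl)=O`, how does this ring close, and what does the closure cost?

Tutor: Begin with the bonds. C6-C3 has to form, and nothing in the drawing breaks outright. C6-C7, the double bond of the allyl group, becomes single.

Now look at the neighbours of those atoms. C3 is the radical carbon of the aryl ring, and it stands next to the ring carbon that carries the nitrogen. The two chlorine atoms sit on ring carbons that are not adjacent to C3. C6 is the terminal methylene of the allyl group, and C7 carries the methylene group bound to the nitrogen. That nitrogen also bears a carbonyl group, whose other nitrogen carries a carbon with a methyl and a phenyl group. In the product, C7 bears the unpaired electron.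

This is a six-membered ring closure by an aryl radical on an allyl group.

So ask two things. How far apart do C6 and C3 stand at the saddle point, and how much has C6-C7 stretched there? The reactant has C6-C7 measuring 1.32 Å at the reactant end of the path. The transition state shows C6-C3 of length 2.34 Å at the saddle point and a C6-C7 distance of 1.34 Å at the saddle point. The product has C6-C3 at 1.51 Å at the product end of the path and a C6-C7 distance of 1.49 Å at the product end of the path.

Now the energies: the scale is gas-phase electronic energy, from the minimum at the start of the path. A neural network potential named OrbMol v2 supplied both geometries and energies.

How high is the climb? The closure needs a 4.0 kcal/mol barrier. And where does the step come out? The calculation gives a reaction energy of -40.5 kcal/mol, from start to end of the path. One starting conformer lies behind the barrier. The potential imitates ωB97M-V in def2-TZVPD.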